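Notes to self on one step: `CC(C)c1ccc(Nc2nnc(-c3cccc4c[n:8]ccc34)c3ccccc23)cc1.[CH3:7][Cl:3]>>CC(C)c1ccc(Nc2nnc(-c3cccc4c[n+:8]([CH3:7])ccc34)c3ccccc23)cc1.[Cl-:3]`

The forecaster thought of charge first: two neutral partners would become a cation and an anion. It reasoned that the in-plane lone pair of N8 would attack C7 while chloride left. It argued that separating charges with nothing around to stabilise them would be costly. The transition state should come late, with the carbon-chlorine bond stretched substantially. The forecaster judged N8 a fairly good nucleophile for its ring type. The fused benzene ring should make it somewhat more basic and polarisable than a simple pyridine nitrogen. With no substituent next to N8, nothing should get in its way. The large conjugated system should spread the developing positive charge and ease the barrier somewhat. The forecaster concluded that charge separation would remain the dominant cost and that the free energy correction would add little. The forecaster pictured C7-Cl3 stretched past its length in the chloromethane and N8-C7 longer than the bond in the product.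

The step drawn here, read from left to right, is a displacement of halide from an alkyl halide by the ring nitrogen of a pyridine-type heteroarene.

Now the drawn structures. N8 sits in a six-membered ring fused to a benzene ring, and in the substrate it bears no methyl group and no charge. C7 is the methyl carbon of the chloromethane, bonded to Cl3. In the product N8 carries C7 and a formal positive charge, and Cl3 stands alone as chloride. N8-C7 forms and C7-Cl3 breaks.

The leaving side: the calculation has C7-Cl3 measuring 1.79 Å at the reactant end of the path and C7-Cl3 measuring 2.34 Å at the transition state. The forecast of 2.38 Å for C7-Cl3 proved 0.04 Å too long, which counts as a hit.

On the nitrogen side, the optimised structure has N8-C7 measuring 1.89 Å. The forecast of 1.95 Å for N8-C7 proved 0.06 Å too long, which counts as a hit. For scale, there is N8-C7 measuring 1.50 Å at the product end of the path. Around C7 the calculation adds an angle N8-C7-Cl3 of 179° at the transition state.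

Bond orders are Wiberg bond orders from GFN2-xTB and charges are GFN2-xTB charges, on the potential's geometries. How far have the two bonds changed? The bonding comes out as N8-C7 with a bond order of 0.44 at the transition state and C7-Cl3 with a bond order of 0.48.

Now the energy. The setting, unless another is named: free energy (low modes after Grimme, 1 atm), OrbMol v2, the gas phase, with a barrier measured from the complex of the two partners. OrbMol v2, a neural network potential taught on ωB97M-V/def2-TZVPD results, gave the structures and energies; only one starting conformer was followed. The step comes with a 34.8 kcal/mol barrier. The blind forecast of 27.0 kcal/mol for the barrier proved 7.8 kcal/mol too low.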